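Student: How high does the barrier come out when both hydrogens on one ring carbon leave as a hydrogen molecule, and how close did a guess from the drawing alone get?

The forecaster could see the drawn structures, the list of bonds that change, and the method to be used. It could see no energy, no distance and no bond order. The reaction on the page was `C[C@@H]1O[C@H](C)[O:3][CH2:8]1>>C[C@@H]1O[C@H](C)[O+:3]=[C-:8]1.[H][H]`. The reactant `C[C@@H]1[O:3][CH2:8][C@H](C)O1` is a five-membered ring with two oxygens and two methyl groups. C8 is a ring carbon bonded to O3, and it carries H8a and H8b. C8-H8a breaks, C8-H8b breaks, and H8a-H8b forms. In the drawn product C8 has a formal negative charge, O3 a formal positive one, and the bond between them is drawn double. The three reacting atoms, C8, H8a and H8b, form a three-membered ring at the transition state.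

From that drawing the forecaster reasoned that two bonds from carbon to hydrogen would be given up in return for only one bond between hydrogens and a partial double bond to oxygen. It reasoned that the step should therefore be strongly uphill, and it expected a very large barrier. The forecaster argued that a product lying high above the reactant should give a transition state resembling the product. It also expected the two hydrogens to behave unequally, with one hydrogen departing toward the other, which would still lean on the carbon. The forecaster guessed that C8-H8a would be the hydrogen still held close and that C8-H8b would be the much longer distance.

Now to the geometry. Both bonds start out as ordinary ones: the calculation gives C8-H8a at 1.11 Å at the reactant end of the path and C8-H8b at 1.10 Å. At the saddle point it gives 0.96 Å for H8a-H8b and 1.82 Å for C8-H8a and 1.26 Å for C8-H8b at the transition state. To judge how far the bonds have changed, a convention is needed: charges are IAO charges and bond orders are Wiberg bond orders in the IAO basis. On that measure, on average the three forming and breaking bonds stand at 44% of their change in bond order at the transition state. The calculation also finds that along the path the bonds change in one stage.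

The energy needs its convention as well: barriers are counted from the minimum at the reactant end of the path; unless something else is named they are given in electronic energy, in the gas phase, at B3LYP-D3(BJ)/def2-SVP. The calculation gives a barrier of 83.8 kcal/mol in electronic energy above the minimum at the reactant end of the path at B3LYP-D3(BJ)/def2-SVP in the gas phase. Across the whole step it gives a reaction energy of 71.0 kcal/mol in electronic energy between the minima at the two ends of the path at B3LYP-D3(BJ)/def2-SVP in the gas phase.

Then the guesses, one at a time. On the height of the climb, the blind forecast of 88.0 kcal/mol for the barrier in electronic energy above the minimum at the reactant end of the path at B3LYP-D3(BJ)/def2-SVP in the gas phase came out 4.2 kcal/mol too high. On the place of the saddle point along the path, the blind forecast that the transition state would be late does not hold: the transition state is central. On the one carbon-hydrogen distance, the blind forecast of 1.30 Å for C8-H8a at the transition state came out 0.52 Å too short. On the other, the forecast of 1.65 Å for C8-H8b came out 0.39 Å too long.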